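The forecaster thought of a cheletropic extrusion when it saw the five-membered ring with a sulfur atom and its two oxygens. The structure itself is simple to read. In `O=[S:5]1(=O)[CH2:8][CH:1]=[C:2](C2CCC2)[CH2:4]1`, C8 and C4 are the methylene carbons bonded to S5, C1 and C2 carry the ring double bond, and C2 bears the cyclobutyl group. The products are `O=[S:5]=O` and the diene `[CH2:8]=[CH:1][C:2](=[CH2:4])C1CCC1`. C8-S5 and C4-S5 break, C8-C1 and C2-C4 rise to double bonds, and C1-C2 drops to a single bond.

The forecaster reasoned that both carbon-sulfur bonds would break in one concerted motion. It expected sulfur dioxide to leave as a closed-shell molecule, and it assumed that no radical intermediate would form. The forecaster reasoned that two strong carbon-sulfur bonds would be lost, and it expected only the conjugation of the diene and the opening of the ring to be gained in return. The forecaster inferred its figure for the barrier from that balance. It expected the cyclobutyl group, a simple alkyl substituent with weak donating character, to bring the barrier down only slightly.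

The same group shaped its picture of the two breaking bonds. The forecaster reasoned that the electron reorganization toward the new double bond between C2 and C4 would benefit from the alkyl group. It concluded that C4-S5 should be somewhat longer than C8-S5 at the transition state. The forecaster pictured both bonds stretched from the normal single-bond length, with the ring expected to remain puckered and the diene expected to fall short of planarity. It concluded that the transition state should lie around the middle of the path.

The case can now be followed item by item, beginning with the energetics. For these, what follows is electronic energy with zero-point energy at ωB97M-V/def2-TZVP on geometries from B3LYP-D3(BJ)/def2-SVP in the gas phase wherever nothing else is named, with each barrier counted from the minimum at the reactant end of the path. Along the route from the ring to the two products, the path runs in one stage. The calculation places the saddle point at a barrier of 33.2 kcal/mol in electronic energy with zero-point energy above the minimum at the reactant end of the path at ωB97M-V/def2-TZVP//B3LYP-D3(BJ)/def2-SVP in the gas phase. The blind forecast of 33.0 kcal/mol for the barrier in electronic energy with zero-point energy above the minimum at the reactant end of the path at ωB97M-V/def2-TZVP//B3LYP-D3(BJ)/def2-SVP in the gas phase came out 0.2 kcal/mol too low, which counts as a hit. The same path ends with a reaction energy in electronic energy with zero-point energy between the minima at the two ends of the path at ωB97M-V/def2-TZVP//B3LYP-D3(BJ)/def2-SVP in the gas phase that comes to 12.6 kcal/mol.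

Geometry comes next. The ring of the reactant begins with a C8-S5 distance of 1.84 Å at the reactant end of the path and a C4-S5 distance of 1.84 Å. The optimised structure of the saddle point has a C8-S5 distance of 2.46 Å at the transition state. The forecast of 2.35 Å for C8-S5 came out 0.11 Å too short, which counts as a hit. On the side of C4, the same structure shows a C4-S5 distance of 2.19 Å. The forecast of 2.45 Å for C4-S5 came out 0.26 Å too long. The guess that C4-S5 would be longer than C8-S5 at the transition state did not hold.

Lengths alone leave the electronic side of the structure open, and two further quantities address it. By bond order is meant the Wiberg bond order in the IAO basis, by charge the IAO charge, at B3LYP-D3(BJ)/def2-SVP. The two sulfur contacts carry a C8-S5 bond order of 0.27 at the transition state and a C4-S5 bond order of 0.42. The carbon frame carries a C8-C1 bond order of 1.46, a C2-C4 bond order of 1.31 and a C1-C2 bond order of 1.43. On S5 the path runs from a charge of 1.92 e on S5 at the reactant end of the path to a charge of 1.50 e on S5 at the transition state. On C8 it runs from a charge of -0.44 e on C8 at the reactant end of the path to a charge of -0.29 e on C8 at the transition state, and on C4 from a charge of -0.45 e on C4 at the reactant end of the path to a charge of -0.35 e on C4 at the transition state.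

How far along the path does this structure stand? C8-S5 stands at 63% of its change in bond order, and C4-S5 stands at 47% of its change in bond order. The two breaking bonds have made 55% of their change in bond order on average. Alongside this stands a synchronicity of 0.85 at the transition state. The blind forecast that the transition state would be central holds: the saddle point is central.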